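The two molecules as drawn are a ketene that carries a bromine on its terminal carbon and a vinyl ether with an ethoxy group on one alkene carbon; the whole change is `O=[C:8]=[CH:5]Br.CCO[CH:4]=[CH2:2]>>CCO[C@H:4]1[C@H:5](Br)[C:8](=O)[CH2:2]1`. The product is a four-membered ring ketone with the bromine and the ethoxy group on neighbouring ring carbons. Two bonds form, C5-C4 and C8-C2. For the naming, partner A is `O=[C:8]=[CH:5]Br`, which bears C5 and C8, and partner B is `[CH2:2]=[CH:4]OCC`, which bears C2 and C4. In the calculation, where the path begins, the two partners lie side by side in one complex.

In the order reactant end of the path, transition state, product end, the bonds that change have these Wiberg orders (IAO basis, at B3LYP-D3(BJ)/def2-SVP): C5-C4 0.00, 0.13, 0.95; C8-C2 0.01, 0.54, 0.95; C5-C8 1.71, 1.47, 0.94; C2-C4 1.88, 1.32, 0.97.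

C8 is the central carbon of the ketene, the one that bears the oxygen, and C2 is the methylene end of the alkene; C5 is the carbon with the bromine and C4 the carbon with the ethoxy group. For these two contacts the calculation finds that at the transition state C8-C2, which forms, has gone through 56% of its change in bond order, the most among the bonds that form or break, and C5-C4, which forms, through 14%, the least. In the mode that belongs to the single imaginary frequency of 254i cm-1 at the transition state, C8-C2 has the largest share of the stretching of the two forming bonds: 91%.

Again reactant end, transition state, product end of the path: the labelled atoms' IAO charges, at B3LYP-D3(BJ)/def2-SVP, in e: C5 -0.44, -0.40, -0.24; C8 0.43, 0.32, 0.39; C2 -0.37, -0.31, -0.32; C4 0.07, 0.17, 0.11.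

C8 lies between the carbonyl oxygen and the brominated carbon C5, and on the way to the transition state C8 has become more negative by 0.11 e: the largest such shift among the labelled atoms. The ethoxy group, the methylene end and the carbon between them make up the vinyl ether, and in the computed structure partner B as a whole bears a net charge of +0.36 e at the transition state: it has given up that much negative charge to the other partner. Reactant end of the path, transition state, product end: in that order, the sum of the Wiberg orders of the changing bonds that end at one atom: C8 (C8-C2 and C5-C8): 1.72, 2.01, 1.89, the transition state's the highest of the three.

For the closure of the ring at C8 and C5 the computed energy profile has a barrier of 11.7 kcal/mol in electronic energy above the separated molecules at ωB97M-V/def2-TZVP//B3LYP-D3(BJ)/def2-SVP in the gas phase.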